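`CC(C)(C)[C:3](=[CH2:6])[CH2:2][Se@@:7](C)=[O:4]`

A tert-butyl group sits on C3 and a methyl group on Se7 in the step `CC(C)(C)[C:3](=[CH2:6])[CH2:2][Se@@:7](C)=[O:4]>>CC(C)(C)[C:3]([CH2:6][O:4][Se:7]C)=[CH2:2]`. C3 is the middle carbon of a three-carbon unit: it carries the terminal methylene C6 by a double bond and the methylene C2 by a single bond. C2 holds the selenium atom Se7, which also bears the oxygen O4, drawn with a double bond. Se7 is drawn as a stereocentre.

As drawn, from left to right, this step is a [2,3]-sigmatropic rearrangement of an allylic sulfoxide or selenoxide (the Mislow-Evans type).

What is the reacting unit? It has five atoms: C2, C3, C6, O4 and Se7. The tert-butyl group stays on C3 and the methyl group stays on Se7. Reactant and product are neutral isomers, each drawn without formal charges, and no atom enters or leaves.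

Which bonds form and which break? One bond forms and one breaks. C6-O4 is the new bond, and C2-Se7 breaks. Three further bonds change their order. C3-C2 rises to a double bond. C6-C3 drops to a single bond. Se7-O4 drops to a single bond.

How are the reacting atoms joined at the transition state? At the saddle point they form a ring of five atoms, running C2, C3, C6, O4, Se7.

What is new in the product? In `[CH2:2]=[C:3]([CH2:6][O:4][Se:7]C)C(C)(C)C`, C2 is now the terminal methylene and C6 a methylene bearing oxygen. O4 links C6 to Se7, which bears only O4 and its methyl group and is drawn with no stereocentre.

Both barriers are electronic energies in the gas phase, counted from the reactant at its lowest located minimum, on geometries from B3LYP-D3(BJ)/def2-SVP.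

Between B3LYP-D3(BJ)/def2-SVP and B3LYP-D3(BJ)/def2-TZVP this step's barrier moves by +2.0 kcal/mol: from 9.2 kcal/mol to 11.2 kcal/mol. The 63 steps of its class computed alike show +5.6 kcal/mol in the median for that change, eight of ten between +2.4 kcal/mol and +6.9 kcal/mol: this step lies under the lower end of that span. In eight of ten or more of these steps the class's median, added to the barrier at B3LYP-D3(BJ)/def2-SVP, gave the barrier at B3LYP-D3(BJ)/def2-TZVP to within 3.2 kcal/mol: on a next step of the class computed alike allow for that much. For this step the sum did not come within the allowance: 14.8 kcal/mol, 3.6 kcal/mol from its barrier at B3LYP-D3(BJ)/def2-TZVP; with nothing added the two barriers lie 2.0 kcal/mol apart; this step is one of the 63 steps counted.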